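`F/[CH:9]=[CH:5]/[CH:8]=[CH2:7].NC(=O)[CH:6]=[CH2:2]`

Notes to self on the fluorodiene plus acrylamide case. On seeing the structures, the forecaster thought of a cycloaddition in which a four-carbon diene adds across an alkene in a single event. The fluorine stands on C9, at one end of the diene, and the amide group stands on C6 of the alkene. C7 and C2 are the two methylene ends. As drawn, C7-C2 forms and C9-C6 forms, which closes a six-membered ring in the product. In the same step C8-C5 rises to a double bond, while C7-C8, C5-C9 and C2-C6 each drop to a single bond.

The forecaster reasoned that electrons would flow from the diene into the amide-bearing alkene. It reasoned that the lone pairs of the fluorine would make the opposite terminus, C7, the more nucleophilic end of the diene. The contact between the two unsubstituted ends was therefore expected to be the shorter one, and the contact between the two substituted carbons was expected to be the longer one. For the barrier, the forecaster argued that the electronic part should be moderate, and that bringing two free molecules into one arrangement should add an entropic penalty on top. The forecaster assumed that the fluorine would do next to nothing to bring this barrier down. On the look of the saddle point, the forecaster pictured new bonds roughly midway in their formation, so it guessed a central transition state.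

Now the calculation. Names to keep straight: partner A is `[CH2:7]=[CH:8]/[CH:5]=[CH:9]/F`, which bears C5, C7, C8 and C9, and partner B is `[CH2:2]=[CH:6]C(N)=O`, which bears C2 and C6. The reacting atoms form a ring of six atoms at the saddle point, in the endo arrangement, and the path runs in one stage. The saddle point is identified by a single imaginary frequency of 453i cm-1.

Geometry comes next, starting with the methylene ends. The optimised structure has C7-C2 measuring 2.14 Å at the transition state. For this contact, the forecast of 2.12 Å for C7-C2 was 0.02 Å too short, which counts as a hit. The bond between the carbon with the fluorine and the carbon with the amide group appears as C9-C6 measuring 2.41 Å. The forecast of 2.42 Å for C9-C6 was 0.01 Å too long, which counts as a hit. For reference, the finished ring shows C7-C2 measuring 1.54 Å at the product end of the path and C9-C6 measuring 1.53 Å.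

Then the energy. Convention for my own later use: barriers are counted from the separated molecules; unless something else is named they are given in free energy (harmonic, 1 atm), in the gas phase, at ωB97M-V/def2-TZVP//B3LYP-D3(BJ)/def2-SVP. The climb to the saddle point comes out as a barrier of 32.2 kcal/mol in free energy (harmonic, 1 atm) above the separated molecules at ωB97M-V/def2-TZVP//B3LYP-D3(BJ)/def2-SVP in the gas phase. Set against that number, the blind forecast of 29.5 kcal/mol for the barrier in free energy (harmonic, 1 atm) above the separated molecules at ωB97M-V/def2-TZVP//B3LYP-D3(BJ)/def2-SVP in the gas phase was 2.7 kcal/mol too low. The whole step ends with a reaction energy of -28.8 kcal/mol in free energy (harmonic, 1 atm) between the separate, relaxed molecules of the two sides at ωB97M-V/def2-TZVP//B3LYP-D3(BJ)/def2-SVP in the gas phase.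

How far along are the bonds at the saddle point? A word on definitions: the bond orders are of Wiberg's kind, in the IAO basis and the charges are IAO charges, at B3LYP-D3(BJ)/def2-SVP. The two new contacts carry a bond order of 0.42 for C7-C2 at the transition state and a bond order of 0.26 for C9-C6. In terms of progress, C7-C2 has made 41% of its change in bond order, and C9-C6 has made 26% of its change in bond order. The bonds of the old pi system stand at a bond order of 1.49 for C7-C8, a bond order of 1.51 for C5-C9 and a bond order of 1.50 for C2-C6. The future ring double bond shows a bond order of 1.36 for C8-C5. Charge between the fragments is also worth noting down: partner A has given up 0.07 e of charge at the transition state. Averaging the progress, on average the two forming bonds stand at 33% of their change in bond order at the transition state. As to where the saddle point lies along the path, the blind forecast that the transition state would be central does not hold: the transition state is early.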